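I start with what is drawn: `C[CH2:3][OH:9].Brc1ccc([N:2]=[CH2:4])cc1>>C[CH:3]=[O:9].Brc1ccc([NH:2][CH3:4])cc1`. C3 carries a methyl group, the oxygen O9 and the hydrogen H3. O9 carries H9. That puts two hydrogens on neighbouring atoms. On the other side, N2 carries a benzene ring with bromine para to it. C4 is a methylene end, double-bonded to N2.

As drawn, from left to right, this step is an uncatalysed transfer of two hydrogens from an alcohol to an imine.

I do the bookkeeping now. H3 sits on C3 and ends on C4. H9 sits on O9 and ends on N2. Two bonds form: H3-C4 and H9-N2. Two bonds break: H3-C3 and O9-H9. C3-O9 rises to a double bond. C4-N2 drops to a single bond. I am sure of that map, so I move on to what one could foresee.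

The forecaster reasoned that H9 would move as a proton from O9 to N2. It reasoned that the lone pair on N2 would take H9 easily. The forecaster expected H3 to move as a hydride from C3 to C4. It thought that this would be the harder motion. The forecaster reasoned that H9 arriving at N2 would make C4 readier for hydride, so H9-N2 should change before H3-C4. The forecaster argued that the absence of a catalyst and the breaking of a carbon-hydrogen bond would push the barrier up. The forecaster pictured a central transition state and a path in one stage.

Now I walk the path. The setting, unless another is named: electronic energy, B3LYP-D3(BJ)/def2-SVP, the gas phase, with a barrier measured from the complex of the two partners. The bond orders are of Wiberg's kind, in the IAO basis and the charges are IAO charges.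

My eye goes to the two hydrogens, H3 and H9, and to the bonds they share. 2% into the stretch of the path in which the bonds change, the electronic energy at B3LYP-D3(BJ)/def2-SVP in the gas phase stands at 10.6 kcal/mol above the complex of the two partners; H3-C4 is 1.92 Å long (bond order 0.05), H9-N2 is 1.67 Å long (0.13), H3-C3 is 1.11 Å long (0.89), O9-H9 is 0.98 Å long (0.74).

I take the shape of the path next, and I note it: the blind forecast that the path would run in one stage holds: the path has a single stage.

Where does the transition state lie? The transition state lies at 53% of the stretch of the path in which the bonds change. The blind forecast that the transition state would be central holds: at the transition state the four forming and breaking bonds stand, on average, at 48% of their change in bond order; under 40% counts as early and over 60% as late, so it is central; the per cent of the stretch measures something else, the place on the way.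

Do H9-N2 and H3-C4 change together or one after the other? H9-N2 is half changed at 49% of the stretch of the path in which the bonds change, and H3-C4 is half changed at 59% of that stretch. H9-N2 is further along than H3-C4 at the transition state. The blind forecast that H9-N2 would change before H3-C4 along the path has the numbers leaning in its favour: they put H9-N2 ahead, though not by enough on every measure for a firm call.

How high is the transition state? The calculation gives a barrier of 34.0 kcal/mol at ωB97M-V/def2-TZVP//B3LYP-D3(BJ)/def2-SVP in the gas phase, in electronic energy, above the complex of the two partners. Beside it stands a barrier of 27.7 kcal/mol at B3LYP-D3(BJ)/def2-SVP in the gas phase, in electronic energy, above the complex of the two partners. The blind forecast of 33.0 kcal/mol for the barrier in electronic energy above the complex of the two partners at B3LYP-D3(BJ)/def2-SVP in the gas phase proved 5.3 kcal/mol too high.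

Then I turn to the two bonds that break, H3-C3 and O9-H9. 76% into the stretch of the path in which the bonds change, the electronic energy at B3LYP-D3(BJ)/def2-SVP in the gas phase stands at 13.8 kcal/mol above the complex of the two partners; H3-C4 is 1.17 Å long (bond order 0.77), H9-N2 is 1.03 Å long (0.76), H3-C3 is 1.63 Å long (0.16), O9-H9 is 1.53 Å long (0.13).

At 76% of that stretch the path is not yet at its end: the energy there lies 26.6 kcal/mol above the minimum at the product end of the path. The step has a reaction energy of -12.8 kcal/mol at B3LYP-D3(BJ)/def2-SVP in the gas phase, in electronic energy, between the minima at the two ends of the path.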